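Student: Which bonds change when this ring meets this alkyne, and what margin do I keep on a further step of the same class?

Tutor: Start from the groups at the reacting atoms in the drawing: `COC(=O)[c:7]1nc[cH:1][n:3][n:6]1.c1ccc([C:9]#[CH:4])nc1>>COC(=O)[c:7]1nc[cH:1][c:9](-c2ccccn2)[cH:4]1.[N:3]#[N:6]`. The methyl ester group sits on C7, a ring carbon flanked by N6 and the unlabelled ring nitrogen. C1 carries one hydrogen and is bonded to N3, and N3 is bonded to N6. On the alkyne, the terminal carbon C4 carries one hydrogen, while C9 carries a pyridine ring, attached through the carbon beside that ring's nitrogen.

As drawn, from left to right, this step is a Diels-Alder reaction of a triazine or pyridazine with an alkyne in which dinitrogen leaves in the same kinetic step.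

From the saddle point the path followed at this level leads down to the aromatic ring and dinitrogen and passes the bicyclic adduct's geometry without stopping at a minimum.

On the left, the ring is a triazine: six ring atoms, three of them nitrogen, with the methyl ester group as its one substituent. Its partner is a terminal alkyne whose other end is the pyridine ring. On the right stand dinitrogen and a molecule of two linked pyridine rings, one of them newly built and bearing the methyl ester group. Two bonds are new: C7-C4 forms, and C1-C9 forms. Two bonds are gone: C7-N6 breaks, and N3-C1 breaks. N3 and N6 end as dinitrogen, drawn with a triple bond between them. The triple bond drawn between C4 and C9 on the left is a ring bond on the right. The new ring runs through C7, C4, C9, C1 and the unlabelled carbon and nitrogen of the triazine. In it, C4 with its hydrogen stands between the ester-bearing C7 and C9, which carries the original pyridine ring, and the unlabelled nitrogen stands opposite C9.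

Reaction energies are differences between the separate, relaxed molecules of the two sides; the comparison is of electronic energies in the gas phase; the geometries come from B3LYP-D3(BJ)/def2-SVP and stay the same at both levels.

For this step the calculation gives a reaction energy of -104.4 kcal/mol at B3LYP/def2-SVP and of -108.2 kcal/mol at B3LYP-D3(BJ)/def2-SVP: the reaction energy shifts by -3.8 kcal/mol.

Among the 156 steps counted for this class, the median shift is -3.9 kcal/mol and eight of ten fall between -5.6 kcal/mol and -2.8 kcal/mol; this step is among those counted and lies inside that span.

With a further step of this class in hand, the estimate of the reaction energy at B3LYP-D3(BJ)/def2-SVP is the value at B3LYP/def2-SVP less 3.9 kcal/mol, give or take 1.7 kcal/mol (how far the span above reaches from its median); what the margin covers is the shift's spread among the counted steps, not the error of either level.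

On this step: -104.4 kcal/mol less 3.9 kcal/mol gives -108.3 kcal/mol, where B3LYP-D3(BJ)/def2-SVP gives -108.2 kcal/mol, a gap of 0.1 kcal/mol, inside the margin.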